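A forecaster's first thought would go to a three-atom unit on one side and a triple bond on the other. The step as drawn is `C[C:2](C)=[S+:9][O-:4].CC[C:1]#[C:3]C(=O)OC>>CC[C:1]1=[C:3](C(=O)OC)[O:4][S:9][C:2]1(C)C`. As drawn, from left to right, this step is a 1,3-dipolar cycloaddition of a sulfine (a thiocarbonyl oxide) to an alkyne. Partner A is `C[C:2](C)=[S+:9][O-:4]`, which bears C2, O4 and S9, and partner B is `CC[C:1]#[C:3]C(=O)OC`, which bears C1 and C3.

The drawings can be read directly. In partner A, C2 bears two methyl groups and is double-bonded to S9, which carries the formal positive charge, while O4 carries the formal negative charge. In partner B, C1 bears the ethyl group and C3 bears the ester group, with a triple bond between them. The two bonds that form are C2-C1 and O4-C3. In the product, C1, C3, O4, S9 and C2 make up a five-membered ring, with a double bond drawn between C1 and C3 and a single bond drawn between C2 and S9.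

The forecaster reasoned that the ester group on C3 would pull electron density out of the triple bond and make C1 the electrophilic end. It reasoned that C2 should be the more nucleophilic end of the dipole. The forecaster expected C2-C1 to be clearly shorter than O4-C3 at the transition state. It thought that two methyl groups on C2 and the ethyl group on C1 would push the barrier up. It expected a further cost from the stiff alkyne, which would have to bend both substituents out of line. The forecaster reasoned that the electron-poor alkyne and the electron-rich carbon end of the sulfine should work against these costs as a reasonable donor-acceptor match. From that balance it guessed a figure for the electronic barrier above the complex. The forecaster reasoned that both forming bonds would still be long and the alkyne only partly bent at the transition state. It concluded that the transition state would be central between complex and product.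

The calculation locates a saddle point with a single imaginary frequency of 381i cm-1, and along the path the bonds change in one stage. At this point the reacting atoms form a ring of five atoms. The geometry is the place to begin, with the carbon-carbon contact. The optimised structure has C2-C1 at 2.18 Å at the transition state. The forecast of 2.25 Å for C2-C1 was 0.07 Å too long, which counts as a hit. The carbon-oxygen contact is the next distance to examine, and here the saddle point has O4-C3 at 2.19 Å. The forecast of 2.45 Å for O4-C3 was 0.26 Å too long. At the other end of the path the ring is closed, with C2-C1 at 1.53 Å at the product end of the path and O4-C3 at 1.36 Å.

Distances alone leave open how much bonding exists at the saddle point, and for that question the electronic structure is needed. Here the charges are IAO charges and the bond orders are of Wiberg's kind, in the IAO basis, at B3LYP-D3(BJ)/def2-SVP. The two new contacts show C2-C1 with a bond order of 0.37 at the transition state and O4-C3 with a bond order of 0.27. The other three bonds of the reacting ring show C2-S9 with a bond order of 1.26, C1-C3 with a bond order of 2.36 and S9-O4 with a bond order of 1.16. C2-C1 has covered 38% of the way to its product bond order, and O4-C3 has covered 25% of the way to its product bond order. The two forming bonds have made 31% of their change in bond order on average, with a synchronicity of 0.81 at the transition state. The blind forecast that the transition state would be central does not hold: this is an early transition state.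

The motion across the saddle point can be described in the same terms: of the stretching of the two forming bonds in the imaginary mode, C2-C1 makes up 63%, and of the stretching of the two forming bonds in the imaginary mode, O4-C3 makes up 37%. Along the way the terminal oxygen of partner A shows a charge of -0.81 e on O4 at the reactant end of the path and then a charge of -0.69 e on O4 at the transition state. The orbitals of the separate partners offer a gap of 5.4 eV from the HOMO of partner A to the LUMO of partner B at B3LYP-D3(BJ)/def2-SVP and a gap of 5.6 eV from the HOMO of partner B to the LUMO of partner A at B3LYP-D3(BJ)/def2-SVP.

What remains is the energy of the passage. In what follows, the level is ωB97M-V/def2-TZVP//B3LYP-D3(BJ)/def2-SVP in the gas phase and the energies are given in electronic energy, unless something else is named; a barrier is counted from the complex of the two partners. Reaching the saddle-point shape has a cost on each side: the electronic distortion energy of partner A at B3LYP-D3(BJ)/def2-SVP in the gas phase, 16.0 kcal/mol, is larger than that of partner B, 12.6 kcal/mol. The 16.0 kcal/mol of electronic energy to distort partner A, the 12.6 kcal/mol of electronic energy to distort partner B and the electronic interaction energy of -14.9 kcal/mol between them add up to the barrier of 13.7 kcal/mol in electronic energy above the separated molecules at B3LYP-D3(BJ)/def2-SVP in the gas phase. Between the two ends of the step the calculation places a reaction energy of -42.3 kcal/mol in electronic energy between the minima at the two ends of the path at ωB97M-V/def2-TZVP//B3LYP-D3(BJ)/def2-SVP in the gas phase. The climb from the complex to the saddle point appears as a barrier in electronic energy above the complex of the two partners at ωB97M-V/def2-TZVP//B3LYP-D3(BJ)/def2-SVP in the gas phase that comes to 29.2 kcal/mol. The blind forecast of 22.0 kcal/mol for the barrier in electronic energy above the complex of the two partners at ωB97M-V/def2-TZVP//B3LYP-D3(BJ)/def2-SVP in the gas phase was 7.2 kcal/mol too low.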